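The fluoro member: `O=[C:6]=[CH:7]F.FC(F)(F)[CH:2]=[O:1]>>O=[C:6]1[C@@H:7](F)[C@@H:2](C(F)(F)F)[O:1]1`. The methyl member: `C[CH:7]=[C:6]=O.FC(F)(F)[CH:2]=[O:1]>>C[C@H:7]1[C:6](=O)[O:1][C@H:2]1C(F)(F)F`. Read from left to right, both reactions drawn here are of one class: each is a [2+2] cycloaddition of a ketene with a carbonyl compound to a beta-lactone.

The single change between the two structures lies on C7: the fluoro member has a fluorine atom there, and the methyl member has a methyl group. One reactant is fluoroketene in the fluoro member and methylketene in the methyl member. In each of these ketenes, C7 bears one hydrogen and the varied group and is doubly bonded to C6, which is in turn doubly bonded to a terminal oxygen. The other reactant, identical in both reactions, is trifluoroacetaldehyde: its carbonyl carbon C2 is doubly bonded to O1 and bears a hydrogen and a trifluoromethyl group. Two bonds form, C7-C2 and C6-O1. C7-C6 drops to a single bond, and C2-O1 drops to a single bond. The varied group sits directly on C7, an atom of the new C7-C2 bond. Each product is a beta-lactone with a four-membered ring. Its ring atoms run C6, C7, C2, O1; C6 keeps its oxygen as the carbonyl oxygen, C7 bears the varied group and a hydrogen, and C2 bears the trifluoromethyl group and a hydrogen.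

Both members' barriers are counted from the separated molecules; which barrier is the lower is said only for gaps over 1.0 kcal/mol; all barriers here are electronic energies in the gas phase; each structure is the one optimised at B3LYP-D3(BJ)/def2-SVP, whatever the level of its energy. The barriers at M06-2X/def2-TZVP are 13.0 kcal/mol for the fluoro member and 18.8 kcal/mol for the methyl member; between the two lies a gap of 5.8 kcal/mol, the fluoro member being the lower. At ωB97M-V/def2-TZVP one finds a barrier of 11.7 kcal/mol for the fluoro member and of 17.7 kcal/mol for the methyl member; between the two lies a gap of 6.0 kcal/mol, the fluoro member being the lower. Set against M06-2X/def2-TZVP, ωB97M-V/def2-TZVP moves the fluoro member's barrier by -1.3 kcal/mol and the methyl member's by -1.1 kcal/mol: the gap (the methyl member's barrier less the fluoro member's) goes from +5.8 kcal/mol to +6.0 kcal/mol and so moves by 0.2 kcal/mol. For the 461 pairs counted in this class, which 357 reactions make up, the sizes of the moves have these medians: 1.0 kcal/mol for a barrier, 0.2 kcal/mol for a gap; for eight of ten gaps the move is 0.6 kcal/mol or less; 335 of the pairs have a gap that is called at M06-2X/def2-TZVP: at ωB97M-V/def2-TZVP the order is kept in 322 of these, turned round in none and too close to call in 13; this pair is one of those counted. When a further pair of the class is taken up, the gap at ωB97M-V/def2-TZVP is estimated as the gap at M06-2X/def2-TZVP, plus or minus 0.6 kcal/mol in eight cases of ten; a barrier by itself moves by 1.0 kcal/mol in the median, at least twice as far as a gap (0.2 kcal/mol); what is counted is how the change of level carries through a pair, not the error of either level. This pair's gap moves by 0.2 kcal/mol, within the 0.6 kcal/mol that eight of ten keep; the fluoro member has the lower barrier at M06-2X/def2-TZVP and at ωB97M-V/def2-TZVP alike: the order holds.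

How often such an estimate holds was counted on some computed cases of the class; for further cases it may hold less often.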